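Picture what the forecaster had to work with. It saw the reactant `C=[C:5](C)[O:1][N:6]=[CH2:9]`, the product `C=[C:5](C)[N+:6]([O-:1])=[CH2:9]` and the list of bonds that change, and it knew which quantities were asked for. It saw no energy, no length and no bond order from the calculation.

What can you read off the drawings yourself? C5 is an alkene carbon that carries a methyl group. In the reactant it is bonded to O1, in the product to N6. C5-O1 breaks and C5-N6 forms. O1 and N6 are bonded to each other on both sides of the arrow, so the carbon group moves from one atom to its direct neighbour.

How did the forecaster go on from there? The forecaster pictured C5 passing over the oxygen-nitrogen bond in a tight triangle, partly bonded to both heteroatoms at once. It reasoned that a trigonal carbon in migration would be poorly stabilised, and that the overlap of the breaking and forming bonds would be poor. The forecaster concluded that the barrier should lie above those of typical pericyclic steps. The forecaster judged the two ends of the path to be close in energy, so it expected a central transition state. Both partial bonds should then be stretched to about the same length. It thought that the forming bond to nitrogen would be the slightly longer of the two.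

Now to the calculation, geometry to begin with. Where does C5 stand at the saddle point? The optimised structure has C5-N6 measuring 1.61 Å at the transition state. On this distance, the forecast of 1.95 Å for C5-N6 is 0.34 Å longer than the calculated value. For scale, the same bond ends as C5-N6 measuring 1.47 Å at the product end of the path.

And the bond to oxygen? It starts as C5-O1 measuring 1.38 Å at the reactant end of the path, and the saddle point shows C5-O1 measuring 1.69 Å at the transition state. The forecast of 1.88 Å for C5-O1 is 0.19 Å longer than the calculated value. The guess that the forming bond to nitrogen would be the slightly longer of the two does not hold: at the saddle point it is the shorter.

How high is the climb? A word on conventions before the number: energies are given in electronic energy at ωB97M-V/def2-TZVP//B3LYP-D3(BJ)/def2-SVP in the gas phase, unless something else is named, and a barrier is counted from the minimum at the reactant end of the path. You can check three functionals against each other: on the geometries optimised at B3LYP-D3(BJ)/def2-SVP, the saddle point's and those of the minima on both sides, the barrier in electronic energy above the minimum at the reactant end of the path in the gas phase comes to 60.1 kcal/mol at B3LYP-D3(BJ)/def2-SVP, 61.7 kcal/mol at M06-2X/def2-TZVP and 61.1 kcal/mol at ωB97M-V/def2-TZVP. The value to carry on with is a barrier in electronic energy above the minimum at the reactant end of the path at ωB97M-V/def2-TZVP//B3LYP-D3(BJ)/def2-SVP in the gas phase that comes to 61.1 kcal/mol. As for the height, the blind forecast of 48.0 kcal/mol for the barrier in electronic energy above the minimum at the reactant end of the path at ωB97M-V/def2-TZVP//B3LYP-D3(BJ)/def2-SVP in the gas phase lies 13.1 kcal/mol under the calculated value.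

That leaves the question of where on the path the saddle point sits. You need one more convention here: by bond order is meant the Wiberg bond order in the IAO basis, by charge the IAO charge, at B3LYP-D3(BJ)/def2-SVP. How far have the two bonds come? In the computed bond orders, C5-N6 has made 66% of its change in bond order at the transition state, and C5-O1 has made 55% of its change in bond order. The summary figure follows: on average the two forming and breaking bonds stand at 60% of their change in bond order. Regarding the position, the blind forecast that the transition state would be central does not hold: this is a late transition state.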